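A chemist reading a paper usually meets one barrier at one level. Here a single saddle point carries several numbers, and the structures come first. The starting material is `O=[C:7]([N:3]=[N+:1]=[N-:4])[c:5]1ccc(Cl)cc1`. The carbonyl carbon C7 carries the oxygen, the aryl ring through C5 and the azide chain through N3. N3 is joined to N1, and N1 to the end nitrogen N4. The chlorine stands on the ring para to C5. Both C5 and N3 are attached to C7, one on each side of it.

On the right stand `O=[C:7]=[N:3][c:5]1ccc(Cl)cc1` and `[N:4]#[N:1]`. The aryl ring now sits on nitrogen: C5-N3 forms while C5-C7 breaks. N3-N1 breaks too, and that leaves N4 and N1 as a separate molecule of nitrogen. C7-N3 rises to a double bond, and C7 keeps its oxygen. N1-N4, drawn double in the azide, is drawn triple in the nitrogen molecule. The step drawn here, read from left to right, is a Curtius rearrangement.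

The saddle point and the minima on both sides were optimised at B3LYP-D3(BJ)/def2-SVP in the gas phase, and each other level is a single point on those geometries. How high is the barrier at the geometry's own level? What number does each of the other levels put on this saddle point? How far apart do those numbers stand?

Energies are given in electronic energy at B3LYP-D3(BJ)/def2-SVP in the gas phase, unless something else is named, and a barrier is counted from the reactant at its lowest located minimum. For the loss of nitrogen and the shift of the aryl ring, the calculation finds a barrier of 41.1 kcal/mol in electronic energy above the reactant at its lowest located minimum at B3LYP-D3(BJ)/def2-SVP in the gas phase. Next comes a barrier of 40.7 kcal/mol in electronic energy above the reactant at its lowest located minimum at B3LYP/def2-SVP//B3LYP-D3(BJ)/def2-SVP in the gas phase. Changing both functional and basis set, the saddle point has a barrier of 39.4 kcal/mol in electronic energy above the reactant at its lowest located minimum at PBE0-D3(BJ)/def2-TZVP//B3LYP-D3(BJ)/def2-SVP in the gas phase. The remaining level on hand puts it at a barrier of 32.0 kcal/mol in electronic energy above the reactant at its lowest located minimum at ωB97M-V/def2-TZVP//B3LYP-D3(BJ)/def2-SVP in the gas phase.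

Now the whole change, from the azide to the two products. The geometry's own level has a reaction energy in electronic energy between the separate, relaxed molecules of the two sides at B3LYP-D3(BJ)/def2-SVP in the gas phase that comes to -43.5 kcal/mol. Next comes a reaction energy in electronic energy between the separate, relaxed molecules of the two sides at B3LYP/def2-SVP//B3LYP-D3(BJ)/def2-SVP in the gas phase that comes to -46.6 kcal/mol. The third level has a reaction energy in electronic energy between the separate, relaxed molecules of the two sides at PBE0-D3(BJ)/def2-TZVP//B3LYP-D3(BJ)/def2-SVP in the gas phase that comes to -43.3 kcal/mol. The fourth has a reaction energy in electronic energy between the separate, relaxed molecules of the two sides at ωB97M-V/def2-TZVP//B3LYP-D3(BJ)/def2-SVP in the gas phase that comes to -52.5 kcal/mol.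

That leaves the distance of each level from the geometry's own, starting with the term that separates the opening pair. At B3LYP-D3(BJ)/def2-SVP, in electronic energy, the D3(BJ) dispersion term moves the barrier, counted from the reactant at its lowest located minimum, by 0.4 kcal/mol, which counts as about the same. For the third level, set against B3LYP-D3(BJ)/def2-SVP, PBE0-D3(BJ)/def2-TZVP//B3LYP-D3(BJ)/def2-SVP lowers the barrier, counted from the reactant at its lowest located minimum, by 1.8 kcal/mol, both in electronic energy in the gas phase. For the fourth, set against B3LYP-D3(BJ)/def2-SVP, ωB97M-V/def2-TZVP//B3LYP-D3(BJ)/def2-SVP lowers the barrier, counted from the reactant at its lowest located minimum, by 9.1 kcal/mol, both in electronic energy in the gas phase.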